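Which bonds change between the labelled atoms of `[N-:9]=[N+:5]=[O:1].CC(=O)OC[C:7]1=[CH:4]CCC1>>CC(=O)OC[C@:7]12CCC[C@H:4]1[O:1][N:5]=[N:9]2`, and how far does the barrier of this step depend on the way it is computed, both here and for a next step of its class?

The step drawn here, read from left to right, is a 1,3-dipolar cycloaddition of nitrous oxide to an alkene.

The bonds to be made are O1-C4 and N9-C7. No bond breaks outright as drawn. O1-N5, a double bond in the reactant, drops to a single bond. C4-C7, the double bond of the carbon ring, drops to a single bond as well. N9-N5 is drawn as a double bond on both sides of the arrow.

Nitrous oxide, `[N-:9]=[N+:5]=[O:1]`, is a chain of three atoms with N5 in the middle and N9 and O1 at the ends. N5 carries the formal positive charge, N9 carries the formal negative charge, and O1 carries no formal charge. The two ends take up the new bonds, and N5 takes up none.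

The alkene `CC(=O)OC[C:7]1=[CH:4]CCC1` is a cyclopentene whose double bond runs between C7 and C4. C4 bears one hydrogen. C7 bears no hydrogen and carries a methylene group joined to the oxygen of an acetate ester. O1 goes to C4, and N9 goes to C7. The ester group and the three methylene groups of the ring take no part in the bonds that change. At the saddle point the reacting atoms form a ring of five atoms.

The product `CC(=O)OC[C@:7]12CCC[C@H:4]1[O:1][N:5]=[N:9]2` has a new five-membered ring of O1, N5, N9, C7 and C4, fused to the carbon ring along C4-C7. C4 now bears O1 and its hydrogen, C7 now bears N9 and the ester side chain, and the formal charges are gone. C4 and C7 are stereocentres as drawn.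

The geometries come from B3LYP-D3(BJ)/def2-SVP; the barriers, electronic energies in the gas phase, count from the separated molecules.

-6.5 kcal/mol: by so much this step's barrier moves from B3LYP/def2-SVP, 26.1 kcal/mol, to B3LYP-D3(BJ)/def2-SVP, 19.6 kcal/mol.

In its class, 77 steps computed alike, the same change comes to -5.7 kcal/mol in the median and to between -6.5 kcal/mol and -4.7 kcal/mol in eight of ten: this step lies at the lower edge of that span.

A next step of this class computed alike: its barrier at B3LYP/def2-SVP plus the class's median, give or take 1.0 kcal/mol, is what to expect at B3LYP-D3(BJ)/def2-SVP: it held in eight of ten or more of these steps.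

This step's own sum, 20.4 kcal/mol, misses its barrier at B3LYP-D3(BJ)/def2-SVP by 0.8 kcal/mol: within the allowance; taken as it is, the barrier at B3LYP/def2-SVP misses that at B3LYP-D3(BJ)/def2-SVP by 6.5 kcal/mol; this step is one of the 77 steps counted.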